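`C/[CH:1]=[CH:6]/O[C:5](=O)[NH2:2]`

Question: what does replacing the methyl group on C1 by a hydroxy group do to the barrier of this rearrangement, and to its transition state?

The methyl member is `C/[CH:1]=[CH:6]/O[C:5](=O)[NH2:2]>>C[CH:1]([CH:6]1O[C:5]1=O)[NH2:2]`, the hydroxy member `O=[C:5](O/[CH:6]=[CH:1]/O)[NH2:2]>>O=[C:5]1O[C@H:6]1[C@H:1](O)[NH2:2]`. In both reactants a carbamate group hangs through its ester oxygen on the alkene carbon C6, and C6 is doubly bonded to C1. The carbonyl carbon C5 carries the amino nitrogen N2. Between reactant and product C5-N2 breaks, N2-C1 forms and C5-C6 forms, which closes a three-membered lactone ring of C5, C6 and the ester oxygen. The four reacting atoms make a ring of four at the saddle point. The varied group sits directly on C1, the atom that receives the nitrogen; it is one atom away from C6 and further off from C5.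

From the structures alone, the forecaster expected the hydroxy group to help. The forecaster reasoned that an oxygen on the carbon receiving the nitrogen would stabilise the emerging carbon-nitrogen bond through its lone pairs, and that part of this should be felt at the saddle point. It reasoned that the hydroxy hydrogen could make a contact with the carbonyl oxygen or the migrating nitrogen and so disperse developing charge. The forecaster thought that the inductive pull of oxygen would thin the electron density at C1, so that the nitrogen would be less repelled. The methyl group was expected to offer only weak donation and no such contact. The forecaster judged that the closing of the small ring would govern both barriers, so that the substituent should only modulate them.

On conventions: unless something else is named, an energy here is an electronic energy at B3LYP-D3/TZVP in the gas phase, and a barrier is counted from the reactant as the data set optimised it on its own. The energies are the RGD1 data set's own, at B3LYP-D3/TZVP; the set assigned each saddle point to its reaction with a trained classifier and reports no path followed from any of them at a DFT level; bond orders and charges are ours, at B3LYP-D3(BJ)/def2-SVP on the data set's geometries. On which member: the blind forecast that the hydroxy member would have the lower barrier holds: the barrier in electronic energy at B3LYP-D3/TZVP in the gas phase (above the reactant as the data set optimised it on its own) for the hydroxy member, 75.6 kcal/mol, is lower than that for the methyl member, 84.7 kcal/mol. The calculation gives the difference directly: the barrier in electronic energy at B3LYP-D3/TZVP in the gas phase (above the reactant as the data set optimised it on its own) of the hydroxy member lies 9.1 kcal/mol below that of the methyl member. On its size: the blind forecast of 3.0 kcal/mol for the gap by which the hydroxy member would lie below the other, both barriers taken in electronic energy at B3LYP-D3/TZVP in the gas phase (above the reactant as the data set optimised it on its own), came out 6.1 kcal/mol too small.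

Now the two transition states, for which charges are IAO charges and bond orders are Wiberg bond orders in the IAO basis, at B3LYP-D3(BJ)/def2-SVP on the data set's geometries. The group stands on C1. The charge there comes next: the charge on C1 at the transition state of the methyl member, 0.04 e, is more negative than that at the transition state of the hydroxy member, 0.21 e. Its new partner carries -0.45 e on N2 at the transition state of the methyl member and -0.47 e on N2 at the transition state of the hydroxy member. For the bond to C1, the calculation finds that at the transition state of the hydroxy member, C5-C6 is further along than N2-C1. For the breaking bond, at the transition state of the methyl member, C5-C6 is further along than C5-N2, and C5-C6 is further along than C5-N2 at the transition state of the hydroxy member. On how evenly the bonds change: the synchronicity at the transition state of the methyl member, 0.84, is larger than that at the transition state of the hydroxy member, 0.76. Beyond that, the two members are about the same in the mean share of their change in bond order that the three forming and breaking bonds have made, the charge on C5 and the charge on C6, all at the transition state, and the transition state is central in both members. For the product side, the reaction energy in electronic energy at B3LYP-D3/TZVP in the gas phase (between the molecules of the two sides, each as the data set optimised it on its own) for the hydroxy member, 27.0 kcal/mol, is lower than that for the methyl member, 32.8 kcal/mol.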